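`COC(OC)[C-:3]([C:5](C)=[CH2:4])[N+:2](C)=[CH2:7]`

The two reactions differ in a single group, the one on C3: a dimethoxymethyl group in one member and a 4-nitrophenyl group in the other. The dimethoxymethyl group joins C3 through a carbon that bears two methoxy groups and one hydrogen. The 4-nitrophenyl group joins C3 through a ring carbon, with the nitro group para to that carbon. The dimethoxymethyl member is drawn as `COC(OC)[C-:3]([C:5](C)=[CH2:4])[N+:2](C)=[CH2:7]>>COC(OC)[C:3]1=[C:5](C)[CH2:4][CH2:7][N:2]1C`, and the 4-nitrophenyl member starts from `C=C(C)[C-](c1ccc([N+](=O)[O-])cc1)[N+](=C)C`.

Apart from the varied group, the two reactants are alike. C3 is bonded to N2 and C5. N2 bears a methyl group and a double bond to the methylene carbon C7, and C5 bears a methyl group and a double bond to the methylene carbon C4. One bond forms, C7-C4, and it closes a five-membered ring of N2, C3, C5, C4 and C7. In the product N2-C7 drops to a single bond, C5-C4 drops to a single bond, and C3-C5 rises to a double bond. The varied group therefore sits on an atom that is neither end of the new bond: C3 stands one atom removed from each end, with N2 between it and C7 and C5 between it and C4.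

How high is the barrier in each member, and what differs between the two transition states? What follows is electronic energy at ωB97M-V/def2-TZVP on geometries from B3LYP-D3(BJ)/def2-SVP in the gas phase, with each barrier counted from the reactant at its lowest located minimum, wherever nothing else is named. With the group on C3 exchanged, from the dimethoxymethyl member to the 4-nitrophenyl member the barrier in electronic energy above the reactant at its lowest located minimum at ωB97M-V/def2-TZVP//B3LYP-D3(BJ)/def2-SVP in the gas phase goes up by 4.3 kcal/mol, from 7.1 kcal/mol to 11.4 kcal/mol.

Now the transition states. The charges are IAO charges and the bond orders are of Wiberg's kind, in the IAO basis, at B3LYP-D3(BJ)/def2-SVP. How far has the new bond come at each saddle point? C7-C4 stands at 31% of its change in bond order at the transition state of the dimethoxymethyl member, and C7-C4 stands at 36% of its change in bond order at the transition state of the 4-nitrophenyl member. As for the position on the path, the transition state is early in both members.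

What charge sits on the two carbons of the new bond? The charge on C7 at the transition state of the dimethoxymethyl member, -0.25 e, is more negative than that at the transition state of the 4-nitrophenyl member, -0.22 e. At the other end of the bond, the charge on C4 at the transition state of the dimethoxymethyl member, -0.36 e, and that at the transition state of the 4-nitrophenyl member, -0.36 e, are about the same.

Where does the step end? Both products carry the new ring with a double bond between C3 and C5. The reaction energy in electronic energy between the reactant and the product, each at its lowest located minimum at ωB97M-V/def2-TZVP//B3LYP-D3(BJ)/def2-SVP in the gas phase for the dimethoxymethyl member, -49.6 kcal/mol, and that for the 4-nitrophenyl member, -49.3 kcal/mol, are about the same.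

A second look at the two barriers closes the comparison: the barrier in electronic energy above the reactant at its lowest located minimum at B3LYP-D3(BJ)/def2-SVP in the gas phase for the dimethoxymethyl member, 7.5 kcal/mol, is lower than that for the 4-nitrophenyl member, 12.6 kcal/mol.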